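The first partner, `COC(=O)C[N+:8](=[CH2:6])[O-:4]`, carries three reacting atoms in a row: the methylene carbon C6, the positively charged nitrogen N8 and the negatively charged oxygen O4. N8 also bears a methylene group that leads to a methyl ester. The second partner, `N#CC[CH:1]=[CH2:7]`, has a terminal double bond between C1 and C7. C7 is the unsubstituted methylene end, and C1 holds the methylene group that ends in the cyano group.

The product is `COC(=O)C[N:8]1[CH2:6][C@@H:1](CC#N)[CH2:7][O:4]1`. Reading it against the two partners shows which bonds are made. C6-C1 forms and O4-C7 forms, so a ring closes. As drawn, C6-N8 drops to a single bond, and C1-C7 drops to a single bond. In the product ring the cyanomethyl group sits on C1, the carbon joined to C6, while the oxygen is joined to the unsubstituted C7. The reacting atoms form a ring of five atoms at the transition state, and the arrangement is endo.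

Several things remain open. How far apart are the bonding atoms where the bond changes set in? Where on the path does the transition state lie? How high is the barrier? Do the bonds change in one go or in separate phases? And where do the atoms stand at the product end?

Two conventions come in at this point. For the energies, barriers are counted from the complex of the two partners; unless something else is named they are given in electronic energy, in the gas phase, at B3LYP-D3(BJ)/def2-SVP. For the bonds, by bond order is meant the Wiberg bond order in the IAO basis, by charge the IAO charge.

The thing to look at near the reactant end is the pair of gaps between C6 and C1 and between O4 and C7. In the computed path, 1% into the stretch of the path in which the bonds change, the electronic energy at B3LYP-D3(BJ)/def2-SVP in the gas phase stands at 4.7 kcal/mol above the complex of the two partners; C6-C1 is 2.73 Å long (bond order 0.06), O4-C7 is 2.55 Å long (0.07).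

Next comes the question of where the top of the path is found. According to the calculation, the transition state comes at 50% of the stretch of the path in which the bonds change. In addition, judged by how far the bond changes have come, the transition state is central.

How high is that top? The path's own level yields a barrier of 15.6 kcal/mol in electronic energy above the complex of the two partners at B3LYP-D3(BJ)/def2-SVP in the gas phase. A second level on the same geometries returns a barrier of 19.5 kcal/mol in electronic energy above the complex of the two partners at ωB97M-V/def2-TZVP//B3LYP-D3(BJ)/def2-SVP in the gas phase.

What about the course of the two new bonds? For the carbon-carbon bond, C6-C1 reaches half of its change at 54% of the stretch of the path in which the bonds change. For the oxygen-carbon bond, O4-C7 reaches half of its change at 58% of that stretch. As for the overall course, along the path the bonds change in one stage.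

What is left is the product end, where the same two distances and their bond orders are again the things to read. There, 99% into the stretch of the path in which the bonds change, the electronic energy at B3LYP-D3(BJ)/def2-SVP in the gas phase stands at 14.6 kcal/mol below the complex of the two partners; C6-C1 is 1.58 Å long (bond order 0.95), O4-C7 is 1.55 Å long (0.89).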